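In `CCO[C@]1(C)C[C@H:5]2[CH:6]=[N:3][C@@H:8]1[N:2]=[N:7]2>>CCO[C@]1(C)C[CH:5]=[CH:6][N:3]=[CH:8]1.[N:7]#[N:2]`, C5-N7 breaks and N2-C8 breaks, and no pair of atoms apart in the reactant becomes bonded. C5 and C8 are the bridgeheads of the bicyclic reactant. Three bridges of two atoms each join them: N7 and N2; C6 and N3; and a pair of saturated carbons, of which the methylene is attached to C5 and the carbon with the ethoxy and methyl groups is attached to C8. The remaining bonds change order: N7-N2 rises to a triple bond, C5-C6 rises to a double bond, C8-N3 rises to a double bond, and N3-C6 drops to a single bond. N2 and N7 depart as `N#N`, and `CCO[C@@]1(C)[CH:8]=[N:3][CH:6]=[CH:5]C1` remains, a six-membered ring with N3 in it.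

The step drawn here, read from left to right, is a retro-Diels-Alder loss of dinitrogen from the bicyclic adduct of an azine and an alkene.

The saddle point and the minima on both sides were optimised at B3LYP-D3(BJ)/def2-SVP in the gas phase, and each further level in this account is a single point on those geometries. How high is the barrier at each level? How far apart do the levels place it? And what reaction energy belongs to each?

For the numbers of this step, energies are given in electronic energy at B3LYP-D3(BJ)/def2-SVP in the gas phase, unless something else is named, and a barrier is counted from the reactant at its lowest located minimum. The passage from the bicyclic reactant to the saddle point takes a barrier of 7.6 kcal/mol in electronic energy above the reactant at its lowest located minimum at B3LYP-D3(BJ)/def2-SVP in the gas phase. The first single point returns a barrier of 7.1 kcal/mol in electronic energy above the reactant at its lowest located minimum at B3LYP/6-31G(d)//B3LYP-D3(BJ)/def2-SVP in the gas phase. The second yields a barrier of 6.1 kcal/mol in electronic energy above the reactant at its lowest located minimum at B3LYP-D3(BJ)/def2-TZVP//B3LYP-D3(BJ)/def2-SVP in the gas phase. The third has a barrier of 10.4 kcal/mol in electronic energy above the reactant at its lowest located minimum at M06-2X/6-31G(d)//B3LYP-D3(BJ)/def2-SVP in the gas phase. The fourth assigns the step a barrier of 11.3 kcal/mol in electronic energy above the reactant at its lowest located minimum at PBE0-D3(BJ)/def2-SVP//B3LYP-D3(BJ)/def2-SVP in the gas phase. The fifth assigns it a barrier of 11.3 kcal/mol in electronic energy above the reactant at its lowest located minimum at ωB97X-D/6-311+G(d,p)//B3LYP-D3(BJ)/def2-SVP in the gas phase.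

Now the two sides of the step: the bicyclic reactant on one hand, the six-membered ring and dinitrogen on the other. The step from one side to the other carries a reaction energy of -29.4 kcal/mol in electronic energy between the separate, relaxed molecules of the two sides at B3LYP-D3(BJ)/def2-SVP in the gas phase. The first single point returns a reaction energy of -33.1 kcal/mol in electronic energy between the separate, relaxed molecules of the two sides at B3LYP/6-31G(d)//B3LYP-D3(BJ)/def2-SVP in the gas phase. The second yields a reaction energy of -35.8 kcal/mol in electronic energy between the separate, relaxed molecules of the two sides at B3LYP-D3(BJ)/def2-TZVP//B3LYP-D3(BJ)/def2-SVP in the gas phase. The third has a reaction energy of -28.8 kcal/mol in electronic energy between the separate, relaxed molecules of the two sides at M06-2X/6-31G(d)//B3LYP-D3(BJ)/def2-SVP in the gas phase. The fourth assigns the step a reaction energy of -21.2 kcal/mol in electronic energy between the separate, relaxed molecules of the two sides at PBE0-D3(BJ)/def2-SVP//B3LYP-D3(BJ)/def2-SVP in the gas phase. The fifth assigns it a reaction energy of -32.2 kcal/mol in electronic energy between the separate, relaxed molecules of the two sides at ωB97X-D/6-311+G(d,p)//B3LYP-D3(BJ)/def2-SVP in the gas phase.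

Each barrier can now be set beside the one at the level of the optimisation, in the same order of single points. For the first, going from B3LYP-D3(BJ)/def2-SVP to B3LYP/6-31G(d)//B3LYP-D3(BJ)/def2-SVP, in electronic energy in the gas phase, moves the barrier, counted from the reactant at its lowest located minimum, by 0.5 kcal/mol, which counts as about the same. For the second, going from B3LYP-D3(BJ)/def2-SVP to B3LYP-D3(BJ)/def2-TZVP//B3LYP-D3(BJ)/def2-SVP, in electronic energy in the gas phase, lowers the barrier, counted from the reactant at its lowest located minimum, by 1.5 kcal/mol. With the third, going from B3LYP-D3(BJ)/def2-SVP to M06-2X/6-31G(d)//B3LYP-D3(BJ)/def2-SVP, in electronic energy in the gas phase, raises the barrier, counted from the reactant at its lowest located minimum, by 2.8 kcal/mol. With the fourth, going from B3LYP-D3(BJ)/def2-SVP to PBE0-D3(BJ)/def2-SVP//B3LYP-D3(BJ)/def2-SVP, in electronic energy in the gas phase, raises the barrier, counted from the reactant at its lowest located minimum, by 3.7 kcal/mol. With the fifth, going from B3LYP-D3(BJ)/def2-SVP to ωB97X-D/6-311+G(d,p)//B3LYP-D3(BJ)/def2-SVP, in electronic energy in the gas phase, raises the barrier, counted from the reactant at its lowest located minimum, by 3.7 kcal/mol.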